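Student: How high is the barrier when `[CH3:5]O[c:3]1[cH:9][n:1][cH:6][nH]1` rearranges to `C1=NCN[C@@]12CO2`, and what does the saddle point look like?

Let me answer by putting a forecast beside the calculation. The forecaster thought, on seeing the structures, that the reactant would give up two things. It reasoned that the five-membered ring with two nitrogens would give up its special stabilisation once C6 is saturated. It reasoned as well that an ordinary methoxy group would be exchanged for a three-membered ring containing oxygen. The forecaster judged that nothing in the product would make up for either cost. The forecaster concluded that the product should lie high above the reactant, and that the transition state should therefore be late. The forecaster pictured the hydrogen as having to reach over a long and bent gap between two carbons. It reasoned that such a shift should be costly in itself, and that the cost should be raised by the two sacrifices named above. The barrier was therefore expected to lie above that of a simple hydrogen shift. On the geometry, the forecaster expected C5-H5 to be considerably stretched and C6-H5 to be short at the transition state.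

Now read the structures yourself. The labelled reaction is `[nH]1[cH:6][n:1][cH:9][c:3]1O[CH3:5]>>N1[CH2:6][N:1]=[CH:9][C@@:3]12O[CH2:5]2`. In the reactant H5 sits on the methyl carbon C5, which is joined through oxygen to the ring carbon C3. C6 is the ring carbon between the two nitrogens. In the product C5-H5 is broken and C6-H5 is formed. C5-C3 is a new bond, and it closes a three-membered ring of C5, oxygen and C3. C3 belongs to both rings in the product. The reacting atoms form a ring of five atoms at the transition state.

The energies at ωB97X-D3/def2-TZVP are electronic energies with zero-point energy in the gas phase, each side as the set optimised it: the energies and the saddle point come from the data set of Grambow, Pattanaik and Green, which checked that the motion of the imaginary mode fits the bonds that change and reports no path followed down from the saddle point. Ours, at B3LYP-D3(BJ)/def2-SVP on the set's geometries, are the bond orders (Wiberg, IAO basis), the IAO charges and any energy named at that level.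

Begin with the hydrogen. The calculation gives C5-H5 measuring 1.09 Å in the reactant. The saddle point shows 1.77 Å for C5-C3 and 1.48 Å for C6-H5 and 1.53 Å for C5-H5 at the transition state. For the two bonds to H5 there, C5-H5 at the transition state, 1.53 Å, is longer than C6-H5, 1.48 Å. In the product the calculation gives C6-H5 measuring 1.09 Å in the product and C5-C3 measuring 1.46 Å.

Lengths are one view, and bond orders are the other. On the hydrogen's two bonds: C5-H5 and C6-H5 are about equally far along at the transition state. In shares, C5-H5 has made 54% of its change in bond order at the transition state, and C6-H5 has made 49% of its change in bond order. For the carbon-carbon bond, C5-C3 has made 43% of its change in bond order. Over all three, the three forming and breaking bonds have made 49% of their change in bond order on average. The mode that belongs to the saddle point has a single imaginary frequency of 1639i cm-1.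

The ring takes part too. The calculation gives an N1-C6 bond order of 1.24 at the transition state, a C3-C9 bond order of 1.19 and a C9-N1 bond order of 1.61. For the charge on the hydrogen, the calculation gives 0.15 e on H5 in the reactant and 0.08 e on H5 at the transition state.

Then the energies, which is what you asked about. The calculation gives a barrier of 91.9 kcal/mol above the reactant. Between the two sides it gives a reaction energy of 27.6 kcal/mol. For the way back it gives a 64.3 kcal/mol reverse barrier above the product.

That leaves the comparison, item by item. On the height: the blind forecast of 86.0 kcal/mol for the barrier came out 5.9 kcal/mol too low. On the breaking bond to hydrogen: the blind forecast of 1.45 Å for C5-H5 at the transition state came out 0.08 Å too short, which counts as a hit. On the forming bond to hydrogen: the forecast of 1.30 Å for C6-H5 came out 0.18 Å too short. On the character of the saddle point: the blind forecast that the transition state would be late does not hold: this is a central transition state.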